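`C[Si](C)(C)[C:6](C)=[C:7]=O.[CH2:9]=[O:3]`

C6-C9 forms and C7-O3 forms, two new bonds that join the two reactants, while C6-C7 drops to a single bond and C9-O3 drops to a single bond. The whole change is written `C[Si](C)(C)[C:6](C)=[C:7]=O.[CH2:9]=[O:3]>>C[Si](C)(C)[C@@:6]1(C)[C:7](=O)[O:3][CH2:9]1`. One reactant is the ketene `C[Si](C)(C)[C:6](C)=[C:7]=O`, in which C6, C7 and an unlabelled oxygen atom are joined in a row by two double bonds. C7 is the central carbon of this row and carries no substituent beyond C6 and that oxygen atom, whose bond to C7 stands on neither side as a changing bond. C6 is the end carbon and bears two groups, a methyl group and a trimethylsilyl group. The silicon atom of the latter is bonded directly to C6, and three methyl groups are bonded to silicon. The other reactant is formaldehyde, `[CH2:9]=[O:3]`. Its carbon C9 carries two hydrogen atoms, and its oxygen O3 is bonded to C9 alone.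

The product `C[C@@:6]1([Si](C)(C)C)[CH2:9][O:3][C:7]1=O` is a lactone with a four-membered ring, and it holds every atom of both reactants. Around the ring the atoms run C6, C7, O3, C9 and back to C6. C7 is now the carbonyl carbon of the lactone, and the unlabelled oxygen atom is its carbonyl oxygen. O3, the former aldehyde oxygen, is the ring oxygen of the ester group. C9 is a ring methylene group between O3 and C6, with both of its hydrogen atoms in place. The methyl group and the trimethylsilyl group both remain on C6. With C7 and C9 as its other neighbours, C6 holds four different substituents, so it is a stereocentre, and the product is drawn as one enantiomer.

A card of this reaction's class is counted over 32 reactions that we have computed ourselves, each with a path that joins its two ends; each is, as drawn, a [2+2] cycloaddition of a ketene with a carbonyl compound to a beta-lactone; all of them pair a disubstituted ketene with an aliphatic aldehyde, and vary in the second group, beside methyl, on the ketene's end carbon and in the group on the aldehyde's carbonyl carbon. The level is ωB97M-V/def2-TZVP//B3LYP-D3(BJ)/def2-SVP in the gas phase, the energies are electronic, and a barrier counts from the separated molecules. Eight of ten barriers of the card lie between 16.3 kcal/mol and 26.7 kcal/mol; the median is 22.8 kcal/mol. How far such an estimate carries, the members show: left out in turn and given the median of the others, they are missed by 3.5 kcal/mol on the mean; for 25% of them the estimate lies within two kcal/mol. This reaction's own estimate, made without it, is 22.8 kcal/mol. The calculation gives a barrier of 25.2 kcal/mol. Among the card's barriers this one lies inside the span that holds eight of ten. At 2.4 kcal/mol too low, the estimate's miss is smaller than the card's mean error of 3.5 kcal/mol. At the saddle point, C6-C9: between 2.13 Å and 2.56 Å in eight of ten of the card's reactions, 2.35 Å by the card's estimate, 1.84 Å in the calculation; C7-O3: between 1.66 Å and 2.14 Å in eight of ten of the card's reactions, 1.84 Å by the card's estimate, 2.26 Å in the calculation. The card's estimate, with C7-O3 as the shorter forming bond, does not hold: in the calculation C6-C9 is the shorter. The saddle point is early, judged by how far the bond changes have come.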